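`C[C:7]#[N+:5][O-:6].COC[C:1](C)=[S:8]>>COC[C@:1]1(C)[O:6][N:5]=[C:7](C)[S:8]1`

`C=C[C:7]#[N+:5][O-:6].COC[C:1](C)=[S:8]>>C=C[C:7]1=[N:5][O:6][C@:1](C)(COC)[S:8]1`

The pair shown is made of two reactions of a single class: each time, from left to right as drawn, a 1,3-dipolar cycloaddition of a nitrile oxide to a thiocarbonyl group.

The single change between the two structures is one group: a methyl group in the methyl member, a vinyl group in the vinyl member. The left-hand side of each reaction holds two separate molecules. One is the nitrile oxide, in which C7 is triply bonded to N5, and N5, with a positive formal charge, is bonded to O6, with a negative formal charge. The other is the same thiocarbonyl compound in both members, with C1 doubly bonded to S8. The right-hand side of each reaction holds one molecule, a five-membered ring that runs from C1 through O6, N5, C7 and S8 back to C1. Two bonds stand there that the left-hand side lacks: C7-S8 and O6-C1. The triple bond C7-N5 is a double bond on the right-hand side, S8-C1 drops to a single bond, and the formal charges on N5 and O6 are gone. The changed group is attached directly to C7 on both sides: on the left-hand side to the carbon end of the nitrile oxide, on the right-hand side to the ring carbon between N5 and S8.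

Two reaction energies within 1.0 kcal/mol of each other are too close to call; otherwise the more negative one is named as the lower; one definition serves both members: right-hand side less left-hand side, taken between the separate, relaxed molecules of the two sides; neither the kind of energy nor the medium changes: each number is an electronic reaction energy in the gas phase; structures are not part of the comparison: reactants and products are those optimised at B3LYP-D3(BJ)/def2-SVP for both levels.

At B3LYP-D3(BJ)/def2-SVP the reaction energy of the methyl member is -42.1 kcal/mol and that of the vinyl member -42.1 kcal/mol, one and the same value to the tenth: no lower member is named.

At ωB97M-V/def2-TZVP the methyl member shows a reaction energy of -48.5 kcal/mol, the vinyl member one of -49.6 kcal/mol: a difference of 1.1 kcal/mol, and the vinyl member lies lower.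

The difference, the vinyl member's reaction energy less the methyl member's, is what a formal exchange would cost or give: the vinyl member's reaction forwards together with the methyl member's backwards.

On going from B3LYP-D3(BJ)/def2-SVP to ωB97M-V/def2-TZVP the reaction energy of the methyl member shifts by -6.4 kcal/mol, the one of the vinyl member by -7.5 kcal/mol; the difference between the two changes by 1.1 kcal/mol, from 0.0 kcal/mol to -1.1 kcal/mol.

For 83 counted pairs from 59 reactions of the class, one reaction energy shifts by 7.5 kcal/mol and a pair's difference by 0.8 kcal/mol (median sizes); in eight pairs out of ten the difference changes by 1.4 kcal/mol at most; of 55 pairs with a lower member at B3LYP-D3(BJ)/def2-SVP, that member is still the lower at ωB97M-V/def2-TZVP in 50, the other one in none, and the call is too close in 5; this pair was itself counted for the class.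

Looking ahead to the next pair of this class, no correction is applied: the difference at B3LYP-D3(BJ)/def2-SVP is taken over at ωB97M-V/def2-TZVP, and eight times out of ten that misses by 1.4 kcal/mol or less; the lower member stays the lower in 50 of 55 pairs that can be ranked; single reaction energies are shifted at least twice as much, 7.5 kcal/mol against 0.8 kcal/mol in the median; what is measured is the change of level, not the error of either level.

This pair's own difference changes by 1.1 kcal/mol between the two settings, within the rule's 1.4 kcal/mol; the call is too close at B3LYP-D3(BJ)/def2-SVP; at ωB97M-V/def2-TZVP the lower reaction energy belongs to the vinyl member.

How often such an estimate holds was counted on some computed cases of the class; for further cases it may hold less often.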